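The bonds of the reaction `C[C@H:3]1[O:5][C@H:2]2CC[C@H:1]21>>C[CH:3]=[O:5].C1C[CH:2]=[CH:1]1` change in a ring of four atoms at the saddle point: C1, C2, C3 and O5. A carbon-carbon bond breaks, a carbon-oxygen bond breaks, a carbon-carbon single bond becomes a double bond and a carbon-oxygen single bond becomes a double bond: this step and the other members of its class, steps that start from one molecule, taken from two public data sets and computed anew, share this pattern of bonds. In the steps of one class the same bonds change and the same ones share an atom; the members have at most 9 non-hydrogen atoms. The reactant `C[C@H:3]1[O:5][C@H:2]2CC[C@H:1]21` is a bicyclic ether with six ring atoms, its two four-membered rings sharing the C1-C2 bond. One of these rings is all carbon: C1, C2 and two methylene groups. In the other, O5 links C2 to C3, and C3 is bonded to C1. C3 bears a methyl group and one hydrogen, C1 and C2 bear one hydrogen each, and O5 bears nothing beyond its two ring bonds. The drawing gives a defined configuration at each of C1, C2 and C3. Two bonds break in this step, C3-C1 and O5-C2, and they stand opposite each other in the oxygen-bearing ring. The skeleton then falls into two molecules. These are acetaldehyde `C[CH:3]=[O:5]`, in which C3 carries the methyl group, one hydrogen and a new double bond to O5, and cyclobutene `[CH:2]1=[CH:1]CC1`, in which C1 and C2, each with its hydrogen, are joined by a new double bond in the remaining four-membered ring. Measured from the minimum at the reactant end of the path, the two barriers share one level, B3LYP-D3(BJ)/def2-SVP, which also gave geometries and harmonic frequencies; the gas counts as ideal, 1 atm, 298.15 K; in this class one molecule passes through the saddle point. A Gibbs free energy of activation adds to the electronic barrier the changes in zero-point energy, thermal enthalpy and, times minus the temperature, entropy. The electronic barrier of this step, 62.0 kcal/mol, becomes 57.3 kcal/mol in free energy: the correction amounts to -4.7 kcal/mol. One molecule keeps its translation and nearly all its rotation: the entropy term alone comes to -1.1 kcal/mol. Counted over 90 of the class's steps, the correction has a median of -3.5 kcal/mol; the middle four fifths reach from -4.6 kcal/mol to -2.7 kcal/mol; the step told here lies under that range. For a further step of the class: its electronic barrier less 3.5 kcal/mol, margin 1.1 kcal/mol: enough in at least four of five counted steps. The rule's answer for this step is 58.5 kcal/mol, the calculated barrier 57.3 kcal/mol; they part by 1.2 kcal/mol: outside the margin.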